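`C=C(N)/[C:5](N)=[C:4](/[C:3]#N)[NH2:2]`

Both reactants carry the same atoms on the central double bond. C4 bears the amino nitrogen N2 and the cyano group through C3, and C5 bears an amino group beside the group that varies. The 1-aminovinyl member, `C=C(N)/C(N)=C(\N)C#N`, has an amino group on the attachment carbon of that group. The vinyl member, `C=C/C(N)=C(\N)C#N`, has a hydrogen there.

The step for the 1-aminovinyl member is `C=C(N)/[C:5](N)=[C:4](/[C:3]#N)[NH2:2]>>C=C(N)[C:5](N)([C:3]#N)[C-:4]=[NH2+:2]`. The step for the vinyl member is `C=C/[C:5](N)=[C:4](/[C:3]#N)[NH2:2]>>C=C[C:5](N)([C:3]#N)[C-:4]=[NH2+:2]`. In each, the cyano group moves from C4 to C5: C5-C3 forms, C4-C3 breaks, C4-N2 rises to a double bond and C4-C5 drops to a single bond. The varied group sits on C5, an atom that gains a bond. Its added amino group stands on the carbon bonded to C5.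

What should that amino group do to the barrier? The forecaster reasoned, mistakenly, that it would feed the cyano group through C5 and C4 in the reactant, when in fact this amino group is cross-conjugated and feeds the terminal carbon of the vinyl unit. It thought that the supposed delocalization into the cyano group would stabilize the reactant and be largely spent at the transition state. It also argued that the group would offer the transition state little, because the carbon holding it would be going out of conjugation. The forecaster expected the vinyl member to have the lower barrier. It judged that saturation of the donor effects would limit the gap between the members.

Energies are given in electronic energy at ωB97M-V/def2-TZVP//B3LYP-D3(BJ)/def2-SVP in the gas phase, unless something else is named, and a barrier is counted from the minimum at the reactant end of the path. The blind forecast that the vinyl member would have the lower barrier does not hold: the barrier in electronic energy above the minimum at the reactant end of the path at ωB97M-V/def2-TZVP//B3LYP-D3(BJ)/def2-SVP in the gas phase for the 1-aminovinyl member, 63.6 kcal/mol, is lower than that for the vinyl member, 66.6 kcal/mol. On the size of the gap, the blind forecast of 1.5 kcal/mol for the gap by which the vinyl member would lie below the other, both barriers taken in electronic energy above the minimum at the reactant end of the path at ωB97M-V/def2-TZVP//B3LYP-D3(BJ)/def2-SVP in the gas phase, came out 4.5 kcal/mol too large. In the calculation, the barrier in electronic energy above the minimum at the reactant end of the path at ωB97M-V/def2-TZVP//B3LYP-D3(BJ)/def2-SVP in the gas phase of the 1-aminovinyl member lies 3.0 kcal/mol below that of the vinyl member.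

What do the two transition states look like around C5? Three of the four labelled atoms form a ring there, and C4-N2 lies outside it. Bond orders are Wiberg bond orders in the IAO basis and charges are IAO charges, at B3LYP-D3(BJ)/def2-SVP. The bonds to ask about are C5-C3, at the atom with the varied group, and then C4-C3, at its neighbour. In the optimised structures, C5-C3 at the transition state of the 1-aminovinyl member, 1.65 Å, is shorter than C4-C3, 1.71 Å, and C5-C3 at the transition state of the vinyl member, 1.64 Å, is shorter than C4-C3, 1.71 Å.

What of the pair as a whole at this point of the path? Across the two, the two members are about the same in the C5-C3 distance, the C4-C3 distance, the charge on C4, the charge on C3 and the charge on C5, all at the transition state. Along the path, the transition state is central in both members.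

Where does the step end? The reaction energy in electronic energy between the minima at the two ends of the path at ωB97M-V/def2-TZVP//B3LYP-D3(BJ)/def2-SVP in the gas phase for the 1-aminovinyl member, 36.7 kcal/mol, is lower than that for the vinyl member, 39.4 kcal/mol.

And the barriers at the level of the geometries? The calculation also has a barrier for the 1-aminovinyl member of 64.9 kcal/mol in electronic energy above the minimum at the reactant end of the path at B3LYP-D3(BJ)/def2-SVP in the gas phase. Beside it stands a barrier for the vinyl member of 68.8 kcal/mol in electronic energy above the minimum at the reactant end of the path at B3LYP-D3(BJ)/def2-SVP in the gas phase.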